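Student: Which bonds change in this step, and how high is its barrier in the calculation?

Tutor: Start with the drawing, `C=C/[CH:8]=[C:3](/[CH:4]=C)[NH2:7]>>C=C[CH:8]([CH:4]=C)[C-:3]=[NH2+:7]`: C3 carries the amino group of N7 and the vinyl group that begins at C4, and its neighbour C8 carries a second vinyl group and one hydrogen. The steps classed with this one are steps that start from one molecule, taken from a public data set and computed anew; they share one pattern of bonds with it: a carbon-carbon bond forms, a carbon-carbon bond breaks, a carbon-nitrogen single bond becomes a double bond and a carbon-carbon double bond becomes a single bond. Membership goes by the changing bonds and by which of them share an atom, not by what else the molecule bears; the largest member has 10 non-hydrogen atoms. The reactant is an open chain of six carbon atoms, running from a methylene end through one further carbon, C8, C3 and C4 to a second methylene end. It has three double bonds: one at each end of the chain and one between C3 and C8. N7 holds two hydrogens, and C4 holds one hydrogen and a double bond to its methylene end. The vinyl group of C4 changes its carbon: C3-C4 breaks and C8-C4 forms. C3-N7 rises to a double bond and C3-C8 drops to a single bond. At the saddle point C3, C4 and C8 form a ring of three atoms, and N7 lies outside it. In the product C8 bears two vinyl groups, one hydrogen and C3; C3 bears a formal negative charge and no hydrogen; N7, doubly bonded to C3, bears two hydrogens and a formal positive charge. In this class one molecule passes through the saddle point; its barriers here are measured from the minimum at the reactant end of the path, at B3LYP-D3(BJ)/def2-SVP, gas phase, on that level's own geometries and harmonic frequencies. At absolute zero the vibrations still hold energy, the zero-point energy; its change up to the saddle point corrects the electronic barrier. This step's barrier: 74.2 kcal/mol in electronic energy, 72.0 kcal/mol with zero-point energy; the correction is -2.2 kcal/mol. 110 of this class's steps give a median correction of -2.0 kcal/mol; their middle four fifths span -2.6 kcal/mol to -1.6 kcal/mol; the step told here lies inside that range. A margin of 0.6 kcal/mol around the electronic barrier less 2.0 kcal/mol took in at least four in five of these steps: keep it for a further step. Tried on this step: 74.2 kcal/mol with 2.0 kcal/mol taken off comes to 72.2 kcal/mol; the calculation gives 72.0 kcal/mol: 0.2 kcal/mol off, inside the margin.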